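Two of the reacting atoms carry substituents in `C[C@@H]1C=C(c2ncco2)CC(=O)O1`: a methyl group on one ring carbon and an oxazole ring on another. The molecule is a cyclic ester. Its six-membered ring holds five carbons and one oxygen, and it contains one carbon-carbon double bond. The oxazole is a five-membered ring with one nitrogen and one oxygen, attached through the carbon that lies between those two atoms.

The labelled structure, `C[C@@H:5]1[CH:4]=[C:8](c2ncco2)[CH2:3][C:1](=O)[O:2]1`, places these groups exactly. C5 carries the methyl group and one hydrogen, is bonded to the ring oxygen O2, and is the stereogenic centre of the molecule. Its other ring neighbour is C4, which carries one hydrogen. C8 carries the oxazole ring and is joined to C4 by the ring double bond. C3 is a methylene group between C8 and the carbonyl carbon C1, and C1 is bonded to O2 and to the carbonyl oxygen.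

The ring opens at two places: C3-C1 breaks and C5-O2 breaks. No bond forms between atoms that are unconnected in the reactant. The remaining changes are changes of bond order within the existing framework. C3-C8 rises to a double bond, C4-C5 rises to a double bond, C8-C4 drops to a single bond, and O2-C1 rises to a double bond.

C1 and O2 leave with the carbonyl oxygen as carbon dioxide, `O=C=O`. The four carbons C3, C8, C4 and C5 remain as the chain of the diene `[CH2:3]=[C:8](/[CH:4]=[CH:5]\C)c1ncco1`. C3 is its methylene end. The oxazole ring stays on C8, an inner carbon of the diene, and none of the bonds of that ring is among those that change. The methyl group stays on C5, which is no longer stereogenic and now carries a double bond to C4. That double bond is drawn with the methyl group and C8 on the same side.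

As drawn, this reaction is a retro-hetero-Diels-Alder loss of carbon dioxide from a 3,6-dihydro-2-pyranone to a diene; a card of that class is counted over 55 such reactions that we have computed ourselves, each with a path that joins its two ends; all of them are computed here along the path that forms the new stereogenic double bond in the (Z) form, and start from a 3,6-dihydro-2-pyranone with groups at position 6 and on the double bond. The level is ωB97M-V/def2-TZVP//B3LYP-D3(BJ)/def2-SVP in the gas phase, the energies are electronic, and a barrier counts from the minimum at the reactant end of the path. Eight of ten barriers of the card lie between 42.1 kcal/mol and 50.2 kcal/mol; the median is 46.4 kcal/mol. How far such an estimate carries, the members show: left out in turn and given the median of the others, they are missed by 2.9 kcal/mol on the mean; for 31% of them the estimate lies within two kcal/mol. Made without this reaction, the estimate is 46.4 kcal/mol. The calculation gives a barrier of 49.0 kcal/mol. Against the card's middle eight tenths this barrier lies inside the span. The estimate came out 2.6 kcal/mol too low, a miss about as large as the card's mean error of 2.9 kcal/mol. At the saddle point, for C3-C1 the card's middle eight tenths run from 1.72 Å to 1.79 Å, the card's estimate is 1.76 Å, the calculated length 1.74 Å; for C5-O2 the card's middle eight tenths run from 2.19 Å to 2.29 Å, the card's estimate is 2.25 Å, the calculated length 2.28 Å. By how far its bonds have changed, this is a central transition state.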